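`[H]/N=[CH:3]\[C:9](=O)O.[H]/[N:8]=[C:5](\C)N`

The bonds to be made are C5-C3 and N8-C9, the bond to be broken is C9-C3, and all three join labelled atoms of this reaction: `[H]/N=[CH:3]\[C:9](=O)O.[H]/[N:8]=[C:5](\C)N>>[H]/N=[CH:3]\[C@:5](C)(N)[NH:8][C:9](=O)O`. This step is classed by the bonds that change in it: a carbon-carbon bond forms, a carbon-nitrogen bond forms, a carbon-carbon bond breaks and a carbon-nitrogen double bond becomes a single bond; the other members are steps that start from two molecules, taken from a public data set and computed anew, that share this pattern. Of a structure only the changing bonds, and which of them have an atom in common, decide on membership; 10 non-hydrogen atoms is the largest member's size.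

One reactant, `[H]/N=[CH:3]\[C:9](=O)O`, is a two-carbon acid. Its C3 bears one hydrogen and a double bond to an imine nitrogen with a hydrogen of its own, and a single bond joins C3 to the carboxyl carbon C9. C9 carries a carbonyl oxygen and a hydroxyl group. The other reactant, `[H]/[N:8]=[C:5](\C)N`, is an amidine. Its carbon C5 bears a methyl group and an amino group and is doubly bonded to N8, which carries one hydrogen. In the same step, C5-N8 drops to a single bond. The new bonds link the two molecules at both ends of that carbon-nitrogen bond: C5 receives C3, and N8 receives C9. At the saddle point the reacting atoms C3, C5, N8 and C9 form a ring of four atoms. In the product, `[H]/N=[CH:3]\[C@:5](C)(N)[NH:8][C:9](=O)O`, C5 is a stereocentre with four single bonds, to C3, N8, a methyl group and an amino group, and it is drawn with one configuration. C3 now bears C5 in place of C9, and N8 bears C9 and one hydrogen.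

Measured from the separated molecules, the two barriers share one level, B3LYP-D3(BJ)/def2-SVP, which also gave geometries and harmonic frequencies; each gas counts as ideal, 1 atm, 298.15 K; in this class two molecules meet at the saddle point. To the electronic barrier are added the changes in zero-point energy and thermal enthalpy and the entropy term, which is minus the temperature times the change in entropy. For this step the calculation gives 50.8 kcal/mol in electronic energy and 64.0 kcal/mol in free energy: its correction is +13.2 kcal/mol. By itself the entropy term is +13.9 kcal/mol: two molecules that moved freely are one unit at the saddle point, and that motion is now vibration. Counted over 41 of the class's steps, the correction has a median of +13.5 kcal/mol; the middle four fifths reach from +12.0 kcal/mol to +14.2 kcal/mol; the step told here lies inside that range. A margin of 1.5 kcal/mol around the electronic barrier plus 13.5 kcal/mol took in at least four in five of these steps: keep it for a further step. Here: 64.3 kcal/mol by the sum, 64.0 kcal/mol by the calculation: 0.3 kcal/mol apart, inside the margin.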